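A: The step as drawn is `C/[C:8](N)=[C:6](/C)[CH2:7][N:3](N)[CH3:4]>>C[CH:8](N)[C:6](C)=[CH2:7].N[N:3]=[CH2:4]`. On the labels, C8-H4 forms, C4-H4 breaks and C7-N3 breaks.

B: And the bonds that stay between the same atoms?

A: C4-N3 rises to a double bond, C7-C6 rises to a double bond, and C8-C6 drops to a single bond. H4 passes from C4 to C8. One molecule becomes two: the piece with N3 and C4 leaves as `C=NN`, and the remainder is `C=C(C)C(C)N`.

B: What shape do the reacting atoms take?

A: At the saddle point they form a ring of six atoms: H4, C8, C6, C7, N3 and C4.

B: Where was that saddle point located?

A: The saddle point and the minima on both sides were optimised at B3LYP-D3(BJ)/def2-SVP. Every other level here is a single point on those structures.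

B: Then the questions are open. What does the dispersion term do to the barrier? What does going to M06-2X/def2-TZVP do, and what does going to ωB97M-V/def2-TZVP do? How high is the barrier at each level?

A: Before any number, the convention: unless something else is named, an energy here is an electronic energy at B3LYP-D3(BJ)/def2-SVP in the gas phase, and a barrier is counted from the minimum at the reactant end of the path. Now take the dispersion term: at B3LYP-D3(BJ)/def2-SVP, in electronic energy, the D3(BJ) dispersion term lowers the barrier, counted from the minimum at the reactant end of the path, by 1.1 kcal/mol.

B: And the next level?

A: For the passage of H4 from C4 to C8, set against B3LYP-D3(BJ)/def2-SVP, M06-2X/def2-TZVP//B3LYP-D3(BJ)/def2-SVP raises the barrier, counted from the minimum at the reactant end of the path, by 9.4 kcal/mol, both in electronic energy in the gas phase.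

B: And the remaining one?

A: For that same passage of H4, set against B3LYP-D3(BJ)/def2-SVP, ωB97M-V/def2-TZVP//B3LYP-D3(BJ)/def2-SVP raises the barrier, counted from the minimum at the reactant end of the path, by 9.3 kcal/mol, both in electronic energy in the gas phase.

B: Those are shifts. What are the barriers themselves, in the same order?

A: The step has a barrier of 49.9 kcal/mol in electronic energy above the minimum at the reactant end of the path at B3LYP-D3(BJ)/def2-SVP in the gas phase. Next comes a barrier of 51.0 kcal/mol in electronic energy above the minimum at the reactant end of the path at B3LYP/def2-SVP//B3LYP-D3(BJ)/def2-SVP in the gas phase. Then the calculation has a barrier of 59.3 kcal/mol in electronic energy above the minimum at the reactant end of the path at M06-2X/def2-TZVP//B3LYP-D3(BJ)/def2-SVP in the gas phase. The last entry is a barrier of 59.2 kcal/mol in electronic energy above the minimum at the reactant end of the path at ωB97M-V/def2-TZVP//B3LYP-D3(BJ)/def2-SVP in the gas phase.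

B: What separates the two ends of the path, taken in that order again?

A: The step has a reaction energy of 10.8 kcal/mol in electronic energy between the minima at the two ends of the path at B3LYP-D3(BJ)/def2-SVP in the gas phase. Next comes a reaction energy of 9.0 kcal/mol in electronic energy between the minima at the two ends of the path at B3LYP/def2-SVP//B3LYP-D3(BJ)/def2-SVP in the gas phase. Then the calculation has a reaction energy of 13.1 kcal/mol in electronic energy between the minima at the two ends of the path at M06-2X/def2-TZVP//B3LYP-D3(BJ)/def2-SVP in the gas phase. The last entry is a reaction energy of 11.7 kcal/mol in electronic energy between the minima at the two ends of the path at ωB97M-V/def2-TZVP//B3LYP-D3(BJ)/def2-SVP in the gas phase.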